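The question is which bonds have to be made and broken in `[CH:5]#[N+:9][NH-:3].CC(=O)O[C:7]1=[CH:6]CCC1>>CC(=O)O[C@:7]12CCC[C@H:6]1[CH:5]=[N:9][NH:3]2`, and where the barrier of this step stands in its class.

As drawn, from left to right, this step is a 1,3-dipolar cycloaddition of a nitrile imine to an alkene.

C5-C6 and N3-C7 are the two bonds to be made. No bond has to be broken outright: C6-C7 drops to a single bond, and C5-N9 drops to a double bond. The nitrile imine `[CH:5]#[N+:9][NH-:3]` is a chain of three heavy atoms. C5 carries one hydrogen and is joined to N9, which bears the formal positive charge; N9 is joined to N3, which carries one hydrogen and bears the formal negative charge. The alkene `CC(=O)O[C:7]1=[CH:6]CCC1` is a five-membered carbocycle with its double bond between C6 and C7. C6 carries one hydrogen, and C7 carries the acetoxy group through its oxygen. In the product `CC(=O)O[C@:7]12CCC[C@H:6]1[CH:5]=[N:9][NH:3]2`, both formal charges are gone. A new five-membered ring of C5, N9, N3, C7 and C6 shares the C6-C7 bond with the carbocycle. C7 now holds the acetoxy oxygen, N3, C6 and a ring methylene, and both C6 and C7 are drawn as stereocentres.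

Barriers are heights above the separated molecules; the geometries are those optimised in the gas phase, and a solvent model enters by single-point energies on them; barriers are told in electronic energy, at B3LYP-D3(BJ)/def2-SVP. This step has a barrier of 2.5 kcal/mol in the gas phase and one of 4.4 kcal/mol in a conductor-like polarizable continuum model of toluene: a change of +1.9 kcal/mol. Taking the 217 counted steps of the class together, a median shift of +1.2 kcal/mol is found, and a span of +0.8 kcal/mol to +1.7 kcal/mol for eight of ten; this step, itself counted, lies above that span. With a further step of the class in view, to get the barrier in the conductor-like model of toluene, add 1.2 kcal/mol to the one in the gas phase; the margin on that is 0.5 kcal/mol, the span's greatest distance from the median; the margin takes up the spread of the shift: how near a continuum model comes to a real solvent is another matter. For the step at hand, 2.5 kcal/mol plus 1.2 kcal/mol gives 3.7 kcal/mol; computed in the conductor-like model of toluene, the barrier is 4.4 kcal/mol, so that 0.7 kcal/mol lies between the two, outside the margin; without the 1.2 kcal/mol of the rule the gap is 1.9 kcal/mol.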